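Which bonds, named by their atom labels, have to be made and broken when the two molecules of `COc1ccc([C:3]#[N+:2][O-:6])cc1.C[C:1]#[CH:9]>>COc1ccc(-[c:3]2[n:2][o:6][cH:9][c:1]2C)cc1` become the single molecule on the right?

As drawn, from left to right, this step is a 1,3-dipolar cycloaddition of a nitrile oxide to an alkyne.

Two bonds have to be made. C3-C1 joins the carbon of the nitrile oxide to the alkyne carbon that bears the methyl group, and O6-C9 joins the oxygen of the nitrile oxide to the alkyne carbon that bears the hydrogen. No pair of atoms bonded on the left ends up unbonded on the right, so the answer on breaking concerns multiple bonds alone: C3-N2 and C1-C9 are each drawn triple on the left and, in a Kekulé drawing of the product, double on the right.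

The first molecule on the left is an aryl nitrile oxide. Its reacting end is the chain C3, N2, O6, with a formal positive charge on N2 and a formal negative charge on O6, and C3 carries a benzene ring with a methoxy group in the para position. The second molecule is propyne, whose two alkyne carbons are C1 and C9.

The product is an isoxazole, a five-membered ring that runs C3, N2, O6, C9, C1 and carries no formal charge.

The level is B3LYP-D3(BJ)/def2-SVP in the gas phase, for geometries and harmonic frequencies too; the class is one in which two molecules become one; both reaction energies are differences between the separate, relaxed molecules of the two sides, product side less reactant side.

For this step the calculation gives a reaction energy of -77.3 kcal/mol in electronic energy and of -72.1 kcal/mol with zero-point energy: its correction is +5.2 kcal/mol.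

Zero-point energy is what vibrations hold even at absolute zero; two molecules end as one, so free motion has turned into further vibrations, and the product side holds more zero-point energy.

For the 22,029 computed steps of whatever class in which two molecules become one, the largest with 28 non-hydrogen atoms, the middle one of the corrections is +4.5 kcal/mol; four in five stay between +3.4 kcal/mol and +5.6 kcal/mol; where no class is known, add 4.5 kcal/mol to the electronic reaction energy and keep a margin of 1.1 kcal/mol. That margin comes from the classes counted, most of them cycloadditions, and holds less often outside them.

Set apart as this class, 231 counted steps show a median correction of +4.7 kcal/mol, with +3.9 kcal/mol to +5.1 kcal/mol for four in five; this step's own correction lies over that range.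

To estimate the reaction energy with zero-point energy of a further step of this class, add 4.7 kcal/mol to its electronic reaction energy and allow 0.8 kcal/mol, as far as that range reaches from the median; the margins told here describe the correction's spread, not the reaction energy's accuracy.

On this step the coarser rule gives -72.8 kcal/mol against -72.1 kcal/mol computed: 0.7 kcal/mol apart, inside the coarser rule's margin of 1.1 kcal/mol.

The class's rule yields -77.3 kcal/mol plus 4.7 kcal/mol, that is -72.6 kcal/mol, and leaves 0.5 kcal/mol to the computed -72.1 kcal/mol: inside the class's margin of 0.8 kcal/mol; of the two the class's rule lands nearer; a step beyond the end of the class's range that lies nearer the median can still lie inside the class's margin, which is that range's longer side.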